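`CC/[CH:2]=[N+:6](/C)[CH2-:7].CS[C:1]#[C:5]C`

A student asks: how does the barrier of this ring closure change when the group on C1 of the alkyne is swapped, and what changes along with it?

Start with the partners of the methylthio member as drawn. The ylide `[CH2-:7]/[N+:6](C)=[CH:2]\CC` has a methylene end, C7, with a formal negative charge. C7 is joined to N6, which has a methyl group and a formal positive charge. N6 is double bonded to C2, and C2 has an ethyl group and one hydrogen. The alkyne `C[C:5]#[C:1]SC` has C1 and C5 joined by the triple bond, with a methyl group on C5 and the methylthio group on C1. With labels, the whole step is `CC/[CH:2]=[N+:6](/C)[CH2-:7].CS[C:1]#[C:5]C>>CC[C@@H:2]1[N:6](C)[CH2:7][C:5](C)=[C:1]1SC`.

Two bonds form, C2-C1 and C7-C5, and C2-N6 drops to a single bond. C1-C5 is drawn triple in the alkyne and double in the product. The atoms C1, C2, N6, C7 and C5 make up a ring of five atoms.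

The ylide and the methyl group on C5 stay as they are in all four members. Only the group on C1 varies, and it sits directly on a reacting carbon. The four groups fall into two pairs as drawn. In the methylthio and methoxy members, C1 is bound to sulfur or oxygen. In the ethyl and trifluoromethyl members, C1 is bound to carbon, and in the trifluoromethyl member that carbon has three fluorine atoms.

Now for what a forecaster expected from these drawings alone. The forecaster reasoned that the ylide would be the nucleophilic partner and that the barrier would depend mainly on how well the alkyne could accept electron density. The forecaster reasoned that groups lowering the empty orbital of the alkyne should speed the reaction, and groups raising it should slow the reaction. The forecaster expected that the trifluoromethyl group would make the alkyne a much better acceptor and give the lowest barrier. The forecaster judged that the methylthio group would activate the alkyne mildly and come next. The ethyl member should have no activation and would sit above that. The forecaster argued that the methoxy group would be a strong donor and would push electron density toward C1 (probably a mistake, since such a donor enriches the far carbon, C5), making this member the slowest of the four.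

One convention comes in here: unless something else is named, an energy here is an electronic energy at ωB97M-V/def2-TZVP on geometries from B3LYP-D3(BJ)/def2-SVP in the gas phase and a barrier is counted from the separated molecules.

As for the computed barriers, the blind forecast that the barriers would rise in the order the trifluoromethyl member, the methylthio member, the ethyl member and the methoxy member does not hold: in rising order of the barrier in electronic energy above the separated molecules at ωB97M-V/def2-TZVP//B3LYP-D3(BJ)/def2-SVP in the gas phase: the trifluoromethyl member, -3.0 kcal/mol; the methylthio member, -0.1 kcal/mol; the methoxy member, 3.2 kcal/mol; the ethyl member, 5.0 kcal/mol. The spread of these values is a range of 8.0 kcal/mol between the lowest and the highest value of the barrier in electronic energy above the separated molecules at ωB97M-V/def2-TZVP//B3LYP-D3(BJ)/def2-SVP in the gas phase in the series. Alongside it stands a range of 8.5 kcal/mol between the lowest and the highest value of the barrier in electronic energy above the separated molecules at B3LYP-D3(BJ)/def2-SVP in the gas phase in the series.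

Let us take one quantity at a time. Does the reaction energy go along with the barrier here? In rising order of the reaction energy in electronic energy between the separate, relaxed molecules of the two sides at ωB97M-V/def2-TZVP//B3LYP-D3(BJ)/def2-SVP in the gas phase: the methoxy member, -93.3 kcal/mol; the trifluoromethyl member, -90.3 kcal/mol; the methylthio member, -86.7 kcal/mol; the ethyl member, -84.3 kcal/mol. Among the four members, in four of the six pairs that differ in both, the lower barrier in electronic energy above the separated molecules at ωB97M-V/def2-TZVP//B3LYP-D3(BJ)/def2-SVP in the gas phase goes with the lower reaction energy between the separate, relaxed molecules of the two sides, in the other two with the higher: the two do not go one way together.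

Next come the transition states themselves. Bond orders are Wiberg bond orders in the IAO basis and charges are IAO charges, at B3LYP-D3(BJ)/def2-SVP. The transition state is early in all four members.

How far apart do the reacting atoms stand there? In rising order of the length of C2-C1 at the transition state: the methoxy member, 2.39 Å; the ethyl member, 2.47 Å; the methylthio member, 2.58 Å, and the trifluoromethyl member, 2.58 Å, about the same. The other new bond is C7-C5. Each member now gets its own pair of distances.

C2-C1 at the transition state of the ethyl member, 2.47 Å, and C7-C5, 2.49 Å, are about the same. At the transition state of the ethyl member, C7-C5 and C2-C1 are about equally far along. Turn to the two members with the same distance at C1. C7-C5 at the transition state of the trifluoromethyl member, 2.63 Å, is longer than C2-C1, 2.58 Å. C7-C5 at the transition state of the methylthio member, 2.46 Å, is shorter than C2-C1, 2.58 Å. The remaining member has its own pair: C7-C5 at the transition state of the methoxy member, 2.73 Å, is longer than C2-C1, 2.39 Å.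

Does the C7-C5 distance go along with the barrier? Among the four members, in three of the five pairs that differ in both, the lower barrier in electronic energy above the separated molecules at ωB97M-V/def2-TZVP//B3LYP-D3(BJ)/def2-SVP in the gas phase goes with the longer C7-C5 distance at the transition state, in the other two with the shorter: the two do not go one way together; in one further pair the barrier differs though that distance does not.

Now the charges on the two carbons of the alkyne. In rising order of the charge on C5 at the transition state: the methoxy member, -0.18 e; the ethyl member, -0.09 e, and the methylthio member, -0.09 e, about the same; the trifluoromethyl member, 0.00 e. In rising order of the charge on C1 at the transition state: the methylthio member, -0.28 e; the trifluoromethyl member, -0.18 e; the ethyl member, -0.11 e; the methoxy member, 0.08 e.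

Does the charge on C1 go along with the barrier? Among the four members, in four of the six pairs that differ in both, the lower barrier in electronic energy above the separated molecules at ωB97M-V/def2-TZVP//B3LYP-D3(BJ)/def2-SVP in the gas phase goes with the more negative charge on C1 at the transition state, in the other two with the more positive: the two do not go one way together.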